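`F/[CH:8]=[CH:7]/[CH:9]=[CH2:5].N#CCOC(=O)[CH:6]=[CH2:2]`

Let us draw the ring of atoms in which the bonds change: C5, C9, C7, C8 from the fluorodiene `F/[CH:8]=[CH:7]/[CH:9]=[CH2:5]`, and C6, C2 from the acrylate `N#CCOC(=O)[CH:6]=[CH2:2]`. At the saddle point these reacting atoms form a ring of six, the diene is s-cis, and the approach is exo. Reading the drawn structures, C5-C2 forms and C8-C6 forms. C9-C7 rises to a double bond. C5-C9 drops to a single bond, C7-C8 drops to a single bond, and C2-C6 drops to a single bond. C8 carries the fluorine and C6 carries the ester group, so in the product `N#CCOC(=O)[C@@H:6]1[C@@H:8](F)[CH:7]=[CH:9][CH2:5][CH2:2]1` these two substituents stand on neighbouring ring carbons.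

Now we need an energy, and with it a convention: what follows is electronic energy at B3LYP-D3(BJ)/def2-SVP in the gas phase wherever nothing else is named, with each barrier counted from the separated molecules. The saddle point and the minima on both sides are optimised there, and every other level we name is a single point on those geometries. How high is the climb at the geometry's own level? We find a barrier in electronic energy above the separated molecules at B3LYP-D3(BJ)/def2-SVP in the gas phase that comes to 7.9 kcal/mol. And what does closing the ring give back? The answer is a reaction energy in electronic energy between the separate, relaxed molecules of the two sides at B3LYP-D3(BJ)/def2-SVP in the gas phase that comes to -46.7 kcal/mol.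

What do the other levels make of this same saddle point? We take the two with the next name on the board, one basis set after the other. The calculation gives a barrier in electronic energy above the separated molecules at M06-2X/6-31G(d)//B3LYP-D3(BJ)/def2-SVP in the gas phase that comes to 9.9 kcal/mol. Held beside our starting value, set against B3LYP-D3(BJ)/def2-SVP, M06-2X/6-31G(d)//B3LYP-D3(BJ)/def2-SVP raises the barrier, counted from the separated molecules, by 2.0 kcal/mol, both in electronic energy in the gas phase. For the reaction we write down a reaction energy in electronic energy between the separate, relaxed molecules of the two sides at M06-2X/6-31G(d)//B3LYP-D3(BJ)/def2-SVP in the gas phase that comes to -52.3 kcal/mol. With the other basis set we get a barrier in electronic energy above the separated molecules at M06-2X/def2-TZVP//B3LYP-D3(BJ)/def2-SVP in the gas phase that comes to 13.9 kcal/mol. Here, set against B3LYP-D3(BJ)/def2-SVP, M06-2X/def2-TZVP//B3LYP-D3(BJ)/def2-SVP raises the barrier, counted from the separated molecules, by 6.0 kcal/mol, both in electronic energy in the gas phase. Beside it goes a reaction energy in electronic energy between the separate, relaxed molecules of the two sides at M06-2X/def2-TZVP//B3LYP-D3(BJ)/def2-SVP in the gas phase that comes to -46.0 kcal/mol.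

Then the remaining pair, again one basis set after the other. On the same geometries we obtain a barrier in electronic energy above the separated molecules at PBE0-D3(BJ)/def2-SVP//B3LYP-D3(BJ)/def2-SVP in the gas phase that comes to 6.2 kcal/mol. In this case, set against B3LYP-D3(BJ)/def2-SVP, PBE0-D3(BJ)/def2-SVP//B3LYP-D3(BJ)/def2-SVP lowers the barrier, counted from the separated molecules, by 1.7 kcal/mol, both in electronic energy in the gas phase. The ring closure comes with a reaction energy in electronic energy between the separate, relaxed molecules of the two sides at PBE0-D3(BJ)/def2-SVP//B3LYP-D3(BJ)/def2-SVP in the gas phase that comes to -56.3 kcal/mol. The last entry on our board is a barrier in electronic energy above the separated molecules at PBE0-D3(BJ)/def2-TZVP//B3LYP-D3(BJ)/def2-SVP in the gas phase that comes to 9.2 kcal/mol. Its companion is a reaction energy in electronic energy between the separate, relaxed molecules of the two sides at PBE0-D3(BJ)/def2-TZVP//B3LYP-D3(BJ)/def2-SVP in the gas phase that comes to -50.0 kcal/mol. As for the shift, set against B3LYP-D3(BJ)/def2-SVP, PBE0-D3(BJ)/def2-TZVP//B3LYP-D3(BJ)/def2-SVP raises the barrier, counted from the separated molecules, by 1.3 kcal/mol, both in electronic energy in the gas phase.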